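In `CO/[CH:3]=[CH:1]\[CH:6]=[CH2:8]` the methoxy group sits on C3, at one end of the four-carbon chain, and C8 at the other end is a bare methylene. In `c1coc([CH:5]=[O:4])n1` the aldehyde carbon C5 carries O4 and is attached directly to a five-membered ring, at the ring carbon that stands between the ring's oxygen and its nitrogen. The reaction as drawn is `CO/[CH:3]=[CH:1]\[CH:6]=[CH2:8].c1coc([CH:5]=[O:4])n1>>CO[C@H:3]1[CH:1]=[CH:6][CH2:8][O:4][C@@H:5]1c1ncco1`.

The step drawn here, read from left to right, is a hetero-Diels-Alder reaction of a diene with a heterodienophile.

Two bonds must form, C3-C5 and C8-O4. C5-O4 drops to a single bond, as do C3-C1 and C6-C8, and C1-C6 rises to a double bond. The product holds a six-membered ring of C3, C1, C6, C8, O4 and C5, with the methoxy group on C3 and the five-membered ring on C5. At the saddle point the reacting atoms form a ring of six atoms, and its shape is endo.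

The saddle point and the minima on both sides were optimised at B3LYP-D3(BJ)/def2-SVP, and each other level in this discussion is a single point on those geometries. The discussion concerns this one saddle point alone. How high is the barrier at each level, and how far do the numbers differ from level to level?

The setting, unless another is named: electronic energy, B3LYP-D3(BJ)/def2-SVP, the gas phase, with a barrier measured from the separated molecules. The starting figure for the step is a 21.1 kcal/mol barrier at B3LYP-D3(BJ)/def2-SVP in the gas phase, in electronic energy, above the separated molecules. The first single point brings a 30.3 kcal/mol barrier at B3LYP/6-31G(d)//B3LYP-D3(BJ)/def2-SVP in the gas phase, in electronic energy, above the separated molecules. The second yields a 20.6 kcal/mol barrier at B3LYP-D3(BJ)/6-31G(d)//B3LYP-D3(BJ)/def2-SVP in the gas phase, in electronic energy, above the separated molecules. The third comes to a 22.2 kcal/mol barrier at PBE0-D3(BJ)/def2-TZVP//B3LYP-D3(BJ)/def2-SVP in the gas phase, in electronic energy, above the separated molecules.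

Now the reaction energies, in the same order of levels. For the step as drawn, the calculation starts from a reaction energy of -21.0 kcal/mol at B3LYP-D3(BJ)/def2-SVP in the gas phase, in electronic energy, between the separate, relaxed molecules of the two sides. The first single point brings a reaction energy of -14.0 kcal/mol at B3LYP/6-31G(d)//B3LYP-D3(BJ)/def2-SVP in the gas phase, in electronic energy, between the separate, relaxed molecules of the two sides. The second yields a reaction energy of -21.2 kcal/mol at B3LYP-D3(BJ)/6-31G(d)//B3LYP-D3(BJ)/def2-SVP in the gas phase, in electronic energy, between the separate, relaxed molecules of the two sides. The third comes to a reaction energy of -24.3 kcal/mol at PBE0-D3(BJ)/def2-TZVP//B3LYP-D3(BJ)/def2-SVP in the gas phase, in electronic energy, between the separate, relaxed molecules of the two sides.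

What remains open is the size of each shift in the barrier against the geometry's own level. Taking the levels in the same order, in electronic energy in the gas phase, the change from B3LYP-D3(BJ)/def2-SVP to B3LYP/6-31G(d)//B3LYP-D3(BJ)/def2-SVP raises the barrier, counted from the separated molecules, by 9.2 kcal/mol. Next, in electronic energy in the gas phase, the change from B3LYP-D3(BJ)/def2-SVP to B3LYP-D3(BJ)/6-31G(d)//B3LYP-D3(BJ)/def2-SVP moves the barrier, counted from the separated molecules, by 0.5 kcal/mol: the two values count as about the same. For the remaining level, in electronic energy in the gas phase, the change from B3LYP-D3(BJ)/def2-SVP to PBE0-D3(BJ)/def2-TZVP//B3LYP-D3(BJ)/def2-SVP raises the barrier, counted from the separated molecules, by 1.1 kcal/mol.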